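You have this reaction on the board, `CC[C:8]#[N+:3][N-:2]C.Cl[C:1]#[CH:9]>>CC[c:8]1[n:3][n:2](C)[cH:9][c:1]1Cl`: which bonds must be made? Two bonds form, C8-C1 and N2-C9. Which must be broken? None outright; you can trace every bond of the two partners into the product. What you do see is a change in how C8-N3 and C1-C9 are drawn: each is a triple bond on the left of the arrow and a bond of the ring on the right.

Take the partners one at a time. One of them, `CC[C:8]#[N+:3][N-:2]C`, carries a positive formal charge on N3 and a negative one on N2, with a methyl group on N2 and the ethyl group on C8. The other, `Cl[C:1]#[CH:9]`, is an alkyne with chlorine on C1 and hydrogen on C9. Now walk round the new connections with your finger: C8 to N3, N3 to N2, N2 to C9, C9 to C1, and C1 back to C8. The product, `CC[c:8]1[n:3][n:2](C)[cH:9][c:1]1Cl`, has a ring of five atoms, two nitrogens and three carbons. Can you place the chlorine? It stays on C1, the ring carbon next to C8, which still carries the ethyl group.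

What differs across the series? One position: the group on C8. Here are the other three partners of that same alkyne: `C[N-:2][N+:3]#[C:8]C(C)(C)C` with tert-butyl, `C[N-:2][N+:3]#[C:8]c1ccc(OC)cc1` with 4-methoxyphenyl, and `C[N-:2][N+:3]#[C:8]c1ccc(F)cc1` with 4-fluorophenyl. Where does the group sit relative to the reacting atoms? Directly on C8, in every member, and C8 is one of the atoms that takes up a new bond. How would you sort the four? Look at the atom bonded to C8. In ethyl and tert-butyl that atom is a saturated carbon, bearing one carbon besides C8 in the ethyl member and three in the tert-butyl member. In 4-methoxyphenyl and 4-fluorophenyl it is a carbon of a benzene ring, and those two differ at the ring position opposite that carbon, with methoxy in one and fluorine in the other. The methyl group on N2 and the whole alkyne are the same throughout.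

That leaves three open questions. How high is the barrier in each member? Does anything else change from member to member along with it? And what do C8-C1 and N2-C9 look like at the transition state?

Start with the height, and here is how we count: barriers are counted from the complex of the two partners; unless something else is named they are given in electronic energy, in the gas phase, at ωB97M-V/def2-TZVP//B3LYP-D3(BJ)/def2-SVP. The calculation lines the four members up in rising order of the barrier in electronic energy above the complex of the two partners at ωB97M-V/def2-TZVP//B3LYP-D3(BJ)/def2-SVP in the gas phase: the 4-methoxyphenyl member, 12.0 kcal/mol, and the ethyl member, 12.0 kcal/mol, and the tert-butyl member, 12.2 kcal/mol, and the 4-fluorophenyl member, 12.3 kcal/mol, about the same. Across the series that comes to a range of 0.3 kcal/mol between the lowest and the highest value of the barrier in electronic energy above the complex of the two partners at ωB97M-V/def2-TZVP//B3LYP-D3(BJ)/def2-SVP in the gas phase in the series. A second count of the same climb gives a range of 0.5 kcal/mol between the lowest and the highest value of the barrier in electronic energy above the complex of the two partners at B3LYP-D3(BJ)/def2-SVP in the gas phase in the series.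

Next quantity: the reaction energy. You need all four values on your page, one under the other. We start from a reaction energy for the ethyl member of -113.7 kcal/mol in electronic energy between the minima at the two ends of the path at ωB97M-V/def2-TZVP//B3LYP-D3(BJ)/def2-SVP in the gas phase. Beside it goes a reaction energy for the tert-butyl member of -112.6 kcal/mol in electronic energy between the minima at the two ends of the path at ωB97M-V/def2-TZVP//B3LYP-D3(BJ)/def2-SVP in the gas phase. Write under these a reaction energy for the 4-methoxyphenyl member of -112.2 kcal/mol in electronic energy between the minima at the two ends of the path at ωB97M-V/def2-TZVP//B3LYP-D3(BJ)/def2-SVP in the gas phase. The fourth entry is a reaction energy for the 4-fluorophenyl member of -113.0 kcal/mol in electronic energy between the minima at the two ends of the path at ωB97M-V/def2-TZVP//B3LYP-D3(BJ)/def2-SVP in the gas phase. Now hold those four values beside the barriers you wrote down.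

Let us go to the transition state itself, and one definition comes in here: by bond order is meant the Wiberg bond order in the IAO basis, at B3LYP-D3(BJ)/def2-SVP. What has happened to the two new bonds in the ethyl member? In the computed structure, C8-C1 has covered 15% of the way to its product bond order at the transition state of the ethyl member, and N2-C9 has covered 13% of the way to its product bond order. How do the two compare? C8-C1 and N2-C9 are about equally far along at the transition state of the ethyl member. Ask the same of the tert-butyl member: C8-C1 has covered 15% of the way to its product bond order at the transition state of the tert-butyl member, and N2-C9 has covered 14% of the way to its product bond order. Again you compare the pair: C8-C1 and N2-C9 are about equally far along at the transition state of the tert-butyl member. And the two members with a benzene ring on C8? At the transition state of the 4-methoxyphenyl member, C8-C1 and N2-C9 are about equally far along, and at the transition state of the 4-fluorophenyl member, C8-C1 and N2-C9 are about equally far along.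

What do you get if you treat the two bonds as a pair? The two forming bonds have made 14% of their change in bond order on average at the transition state of the ethyl member, and the two forming bonds have made 14% of their change in bond order on average at the transition state of the tert-butyl member. Turning to the benzene-ring pair, the two forming bonds have made 14% of their change in bond order on average at the transition state of the 4-methoxyphenyl member, and the two forming bonds have made 15% of their change in bond order on average at the transition state of the 4-fluorophenyl member.

How evenly do the bonds change? One number per member puts that on a scale, and you have a synchronicity of 0.92 at the transition state of the ethyl member and a synchronicity of 0.94 at the transition state of the tert-butyl member. On the benzene-ring side stand a synchronicity of 0.96 at the transition state of the 4-methoxyphenyl member and a synchronicity of 0.97 at the transition state of the 4-fluorophenyl member. Where, then, do the four saddle points lie along the path? The transition state is early in all four members.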